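`C/[CH:4]=[C:5](/N)C[C:9](O)=[O:3]`

Student: In this ring closure, what actually happens to the atoms between the open acid and the bicyclic product?

Tutor: Begin with the bookkeeping. C9-C5 forms and C4-O3 forms; these are the two new bonds. Alongside them, C5-C4 drops to a single bond and C9-O3 drops to a single bond. The open molecule is `C/[CH:4]=[C:5](/N)C[C:9](O)=[O:3]`, and the closed one is `C[C@H:4]1[O:3][C@@:9]2(O)C[C@:5]21N`. In the open molecule C4 and C5 are the two alkene carbons. C5 carries the amino group and a methylene link that leads on to C9. C9 is the carboxyl carbon and O3 is its doubly bonded oxygen. Join O3 to C4 and C9 to C5, and the four labelled atoms make a four-membered ring in the product. The methylene link already ties C5 to C9, so the new C9-C5 bond also closes a three-membered ring that shares this bond with the other one. The hydroxyl group stays on C9 and the amino group stays on C5.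

That leaves the things the drawing cannot tell us. Do the two new bonds close at once, or one after the other? Where on the way does the top of the hill lie? And how high is it?

Two conventions come in now, and then we walk. On bonding, the bond orders are of Wiberg's kind, in the IAO basis. On energy, energies are given in electronic energy at B3LYP-D3(BJ)/def2-SVP in the gas phase, unless something else is named, and a barrier is counted from the minimum at the reactant end of the path.

Now look at the two gaps that must close, the one from O3 to C4 and the one from C9 to C5. The calculation finds that at 26% of the stretch of the path in which the bonds change the electronic energy at B3LYP-D3(BJ)/def2-SVP in the gas phase is 75.1 kcal/mol above the minimum at the reactant end of the path, with C9-C5 at 2.24 Å (bond order 0.05), C4-O3 at 1.79 Å (0.33).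

Keep your eye on the same two gaps and move on along the path. Ask at the next stop how each distance and each bond order stands, and where the energy is. There, at 51% of that stretch the energy is 82.4 kcal/mol, with C9-C5 at 2.13 Å (bond order 0.41), C4-O3 at 1.52 Å (0.80).

Compare the two stops for yourself, one bond at a time.

Between them lies the answer to your second question, for the transition state lies at 42% of the stretch of the path in which the bonds change. At that saddle point the reacting atoms form a ring of four atoms.

Next, the height. The path itself has a barrier in electronic energy above the minimum at the reactant end of the path at B3LYP-D3(BJ)/def2-SVP in the gas phase that comes to 83.4 kcal/mol. A second energy evaluation on the same geometries yields a barrier in electronic energy above the minimum at the reactant end of the path at ωB97M-V/def2-TZVP//B3LYP-D3(BJ)/def2-SVP in the gas phase that comes to 82.7 kcal/mol.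

That leaves the question of sequence for the two new bonds, and here the computed bond orders settle it: along the path C4-O3 changes before C9-C5.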